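A: Start with the drawing. The methoxymethyl member runs `COC[N+:3](=[CH2:5])[B-:8](F)(F)[CH2:6]/[CH:7]=[CH:1]/C>>COC[N:3]([CH2:5][C@H:1](C)[CH:7]=[CH2:6])[B:8](F)F`, and the isopropyl member starts from `[CH2:5]=[N+:3](C(C)C)[B-:8](F)(F)[CH2:6]/[CH:7]=[CH:1]/C`. The two differ in one group, the one on N3.

B: What else sits on N3?

A: C5, by a double bond, and B8. As drawn, N3 bears the positive formal charge and B8 the negative one. B8 also carries two fluorines and the chain that begins at C6.

B: Which bonds change on the way to the product?

A: C1-C5 forms and C6-B8 breaks. C7-C6 rises to a double bond, C1-C7 drops to a single bond, and N3-C5 drops to a single bond.

B: Where does the varied group stand relative to those?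

A: N3 is an end of neither C1-C5 nor C6-B8. It stands next to C5, which gains a bond, and next to B8, which loses one. The group sits on that atom.

B: Then two questions. Does swapping the group move the barrier at all, and in which direction? And how does each of the two bonds, C1-C5 and C6-B8, respond at the transition state?

A: For the energies, unless something else is named, barriers are counted from the reactant at its lowest located minimum and given in electronic energy, in the gas phase, at ωB97M-V/def2-TZVP//B3LYP-D3(BJ)/def2-SVP.

B: And the barriers of the pair?

A: From the isopropyl member to the methoxymethyl member the barrier in electronic energy above the reactant at its lowest located minimum at ωB97M-V/def2-TZVP//B3LYP-D3(BJ)/def2-SVP in the gas phase goes down by 5.2 kcal/mol, from 18.7 kcal/mol to 13.5 kcal/mol.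

B: Now the transition states. What do the reacting atoms do there?

A: In each member they form a ring of six atoms, a boat. B8 is bonded to N3, the atom that bears the group. The bond to take up now is C6-B8.

B: How far has it come?

A: For what comes now, the bond orders are of Wiberg's kind, in the IAO basis and the charges are IAO charges, at B3LYP-D3(BJ)/def2-SVP. The share of its change in bond order that C6-B8 has made at the transition state of the methoxymethyl member, 37%, is smaller than that at the transition state of the isopropyl member, 45%.

B: Within the isopropyl member, how does C6-B8 stand against the forming bond C1-C5?

A: At the transition state of the isopropyl member, C6-B8 and C1-C5 are about equally far along.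

B: And C1-C5 across the pair, with the charges on the reacting atoms?

A: The two members are about the same in the share of its change in bond order that C1-C5 has made, the charge on C1, the charge on C6, the charge on B8 and the charge on C5, all at the transition state.

B: Where on the path does the saddle point lie, and where does the step end?

A: The transition state is central in both members. For the end of the step, the reaction energy in electronic energy between the reactant and the product, each at its lowest located minimum at ωB97M-V/def2-TZVP//B3LYP-D3(BJ)/def2-SVP in the gas phase for the isopropyl member, -23.0 kcal/mol, is higher than that for the methoxymethyl member, -29.0 kcal/mol.

B: One last look: what are the barriers at the level used for the geometries?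

A: The barrier in electronic energy above the reactant at its lowest located minimum at B3LYP-D3(BJ)/def2-SVP in the gas phase for the isopropyl member, 14.1 kcal/mol, is higher than that for the methoxymethyl member, 9.6 kcal/mol.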